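I begin with what the forecaster had in hand. It could see the two structures, the bonds that change, the level and the medium. It could see no number of the calculation.

I write the step down: `C1CC1[N+:5](=[CH2:9])[O-:1].Fc1cccc([C:2]#[CH:3])c1>>Fc1cccc([C:2]2=[CH:3][CH2:9][N:5](C3CC3)[O:1]2)c1`. As drawn, from left to right, this step is a 1,3-dipolar cycloaddition of a nitrone to an alkyne. Partner A is `[CH2:9]=[N+:5]([O-:1])C1CC1`, which bears O1, N5 and C9, and partner B is `[CH:3]#[C:2]c1cccc(F)c1`, which bears C2 and C3.

I read the drawing. N5 carries a cyclopropyl group. C9 is a bare methylene end, joined to N5 by a double bond. O1 is bonded to N5 and holds the negative formal charge, and N5 holds the positive one. C3 is the terminal alkyne carbon with its one hydrogen. C2 is the internal alkyne carbon and bears a phenyl ring with fluorine in the meta position. In the product, C9-C3 and O1-C2 are new bonds. C9-N5 drops to a single bond. The product keeps a double bond between C2 and C3. That closes a ring of five atoms: O1, C2, C3, C9 and N5.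

Now the forecast, from those structures alone. The forecaster reasoned that a nitrone with nothing on carbon would be small and fairly reactive. It reasoned that the meta fluorine would bring the alkyne orbitals a little closer to those of the dipole. The forecaster judged that distortion would make an alkyne a poorer partner than an alkene. It expected the cost of bringing two molecules together to weigh on the free energy as well. The forecaster guessed one figure for the barrier on these points.

Then the geometry. The forecaster mistook the carbon end of the dipole for the stronger nucleophile, which in a nitrone is the oxygen end. It expected the carbon-carbon bond to run ahead of the carbon-oxygen bond at the saddle point. It guessed a length for each, with the carbon-oxygen bond the longer. The forecaster expected both bonds to stay well stretched against their final values. It expected only a slight bend at the alkyne. The forecaster concluded that the transition state would be central.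

I set the forecast aside and turn to the calculation. I take the forming bonds one at a time.

The carbon side comes up for inspection now. The optimised structure has C9-C3 at 2.07 Å at the transition state. The forecast of 2.22 Å for C9-C3 came out 0.15 Å too long, which counts as a hit. For scale, I note C9-C3 at 1.50 Å at the product end of the path.

Now the oxygen side. At the saddle point I find O1-C2 at 2.34 Å at the transition state. The forecast of 2.40 Å for O1-C2 came out 0.06 Å too long, which counts as a hit. For scale again, I write down O1-C2 at 1.37 Å at the product end of the path.

Lengths alone leave me wanting a second measure. I go to bond orders, and bond orders are Wiberg bond orders in the IAO basis and charges are IAO charges, at B3LYP-D3(BJ)/def2-SVP. The bond order of C9-C3 at the transition state, 0.41, is larger than that of O1-C2, 0.22. I also look at the old bonds of the partners, which show a bond order of 1.35 for C9-N5 at the transition state, a bond order of 2.45 for C3-C2 and a bond order of 1.27 for N5-O1. Next I ask how far the new bonds have come. C9-C3 has made 40% of its change in bond order, and O1-C2 has made 21% of its change in bond order. The two forming bonds have made 30% of their change in bond order on average. The blind forecast that the transition state would be central does not hold: the saddle point is early.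

The energy is what I still owe myself. Energies are given in free energy (harmonic, 1 M) at M06-2X/def2-TZVP//B3LYP-D3(BJ)/def2-SVP in the gas phase and a barrier is counted from the separated molecules, unless something else is named. The path has a single stage. I take the two ends of that path and write down a reaction energy that comes to -35.0 kcal/mol between the separate, relaxed molecules of the two sides, in free energy (harmonic, 1 M) at M06-2X/def2-TZVP//B3LYP-D3(BJ)/def2-SVP in the gas phase. The climb to the saddle point comes out as a barrier of 24.9 kcal/mol above the separated molecules, in free energy (harmonic, 1 M) at M06-2X/def2-TZVP//B3LYP-D3(BJ)/def2-SVP in the gas phase. The blind forecast of 21.0 kcal/mol for the barrier in free energy (harmonic, 1 M) above the separated molecules at M06-2X/def2-TZVP//B3LYP-D3(BJ)/def2-SVP in the gas phase came out 3.9 kcal/mol too low.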